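How far has each of the two new bonds come at the transition state of this step, and how high is the climb to it? The step as drawn is `FC(F)(F)[C:1]#[N+:8][O-:7].CO[C@@H](C)[CH:5]=[O:4]>>CO[C@@H](C)[C@H:5]1[O:7][N:8]=[C:1](C(F)(F)F)[O:4]1`. The step drawn here, read from left to right, is a 1,3-dipolar cycloaddition of a nitrile oxide to a carbonyl group. Partner A is `[O-:7][N+:8]#[C:1]C(F)(F)F`, which bears C1, O7 and N8, and partner B is `CO[C@@H](C)[CH:5]=[O:4]`, which bears O4 and C5.

In partner A, C1 carries the trifluoromethyl group and is triply bonded to N8, which bears a formal positive charge; O7, bonded to N8, bears a formal negative charge. In partner B, C5 is doubly bonded to O4 and carries one hydrogen and a carbon that holds a methoxy group and a methyl group. The drawing joins the two ends of partner A to the two atoms of the carbonyl group: C1-O4 forms and O7-C5 forms. The atoms C1, N8, O7, C5 and O4 close a ring of five. C1-N8 drops to a double bond, and O4-C5 drops to a single bond. The trifluoromethyl group stands on a bonding atom, C1, and the carbon with the methoxy group stands next to the other carbon that bonds, C5. Do the two new bonds arrive at the transition state equally advanced, or does one stand further along?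

At the saddle point, which has a single imaginary frequency of 444i cm-1, the reacting atoms form a ring of five atoms, with C1-O4 at 1.91 Å and O7-C5 at 2.27 Å at the transition state. The product has C1-O4 measuring 1.35 Å at the product end of the path and O7-C5 measuring 1.44 Å. Progress along each bond is read from the bond orders. Bond orders are Wiberg bond orders in the IAO basis and charges are IAO charges, at B3LYP-D3(BJ)/def2-SVP. The optimised structure carries a C1-O4 bond order of 0.34 at the transition state and an O7-C5 bond order of 0.26. C1-O4 has covered 32% of the way to its product bond order, and O7-C5 has covered 27% of the way to its product bond order. At the transition state, C1-O4 and O7-C5 are about equally far along, with a synchronicity of 0.92 at the transition state.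

Where between reactant and product does this point lie? This is an early transition state, and along the path the bonds change in one stage.

Which pair of frontier orbitals stands closer in energy? The gap from the HOMO of partner A to the LUMO of partner B at B3LYP-D3(BJ)/def2-SVP, 7.3 eV, is larger than the gap from the HOMO of partner B to the LUMO of partner A at B3LYP-D3(BJ)/def2-SVP, 5.7 eV.

How high is the climb? The level is ωB97M-V/def2-TZVP//B3LYP-D3(BJ)/def2-SVP in the gas phase and the energies are given in electronic energy, unless something else is named; a barrier is counted from the complex of the two partners. The calculation gives an 18.6 kcal/mol barrier in electronic energy above the complex of the two partners at ωB97M-V/def2-TZVP//B3LYP-D3(BJ)/def2-SVP in the gas phase.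

What does it cost to bend each partner into shape, and what comes back from their contact? The 25.2 kcal/mol of electronic energy to distort partner A, the 4.1 kcal/mol of electronic energy to distort partner B and the electronic interaction energy of -18.1 kcal/mol between them add up to the barrier of 11.2 kcal/mol in electronic energy above the separated molecules at B3LYP-D3(BJ)/def2-SVP in the gas phase.

The step ends with a reaction energy in electronic energy between the minima at the two ends of the path at ωB97M-V/def2-TZVP//B3LYP-D3(BJ)/def2-SVP in the gas phase that comes to -38.8 kcal/mol.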